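The forecaster saw the structures, the bonds that change, the level, the medium and what was asked, and it saw no number of the calculation. The drawing in front of it was this: `O(c1ccccc1)c1c[n+]([O-])cc[c:6]1[Cl:1].[c:7]1([O-:8])ccccc1>>c1(Oc2[c:6]([O:8][c:7]3ccccc3)cc[n+](c2)[O-])ccccc1.[Cl-:1]`. The drawing shows an attack by an anion on an aromatic carbon that carries a halogen.

In the substrate, `c1ccccc1Oc1[c:6]([Cl:1])cc[n+]([O-])c1`, C6 carries Cl1 and the neighbouring ring carbon carries a phenoxy group. The ring nitrogen bears a formal positive charge and its oxygen bears a formal negative one. The phenoxide, `c1cc[c:7](cc1)[O-:8]`, brings O8, which bears a formal negative charge. As drawn, C6-O8 forms and C6-Cl1 breaks.

The forecaster reasoned that the positive ring nitrogen could take up electron density from C6, while the oxide oxygen would return part of it. It judged chloride a good leaving group and the ring only a moderate home for added negative charge. The forecaster concluded that one concerted transition state should carry the whole change. Phenoxide was thought to be a delocalised and rather weak nucleophile that must give up much of its own stabilisation to bond to C6. The forecaster thought that charge spread over the transition state would be favourable in the gas phase. It reasoned that an ion-dipole attraction would stabilise the partners before the attack, and that measuring the barrier from there would remove that benefit. The forecaster inferred a figure for the barrier from these points. It pictured C6-O8 at the saddle as well formed but clearly longer than in the product. It expected C6-Cl1 to be clearly stretched, since chloride should depart along with the attack.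

Now the calculation. The source of both energies and geometries is the neural network potential OrbMol v2. The zero is the two partners' complex, in gas-phase free energy (low modes after Grimme, 298 K, 1 atm).

The step costs an 18.9 kcal/mol barrier, and the blind forecast of 18.0 kcal/mol for the barrier was 0.9 kcal/mol too low. The whole step carries a -15.8 kcal/mol reaction energy between the minima at either end, where the products stay together as one complex. Only one starting arrangement and conformer of the partners was followed.

Next come the saddle point and its bonds. GFN2-xTB gave charges and Wiberg bond orders. The phenoxide has given up electron density at the saddle point, and the substrate has taken up electron density at the saddle point.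

For the new bond, the computed structure shows C6-O8 measuring 1.82 Å at the saddle. The forecast of 1.85 Å for C6-O8 ended up 0.03 Å too long. The same structure has a C6-O8 bond order of 0.46 and a C7-O8 bond order of 1.20. In the product the computation gives C6-O8 of length 1.37 Å at the path's end.

The bond to chlorine comes next, and the reactant shows C6-Cl1 measuring 1.72 Å at the path's reactant end. The saddle point has a C6-Cl1 bond order of 0.91 at the transition state. The geometry there shows a C6-Cl1 separation of 1.78 Å in the transition structure; the forecast of 2.10 Å for C6-Cl1 turned out 0.32 Å too long. The potential imitates ωB97M-V with def2-TZVPD. One shift fitted to DFT on similar steps lowered the energy of the saddle point by three tenths of a kcal/mol.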